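`C[N:5](C)[CH:6](C)[N:4]=[C:7]=N`

Student: How far does the barrier of this amino shift depend on the level at which I quote it?

Tutor: Begin with the ring of atoms in which the bonds change. At the saddle point the reacting atoms N5, C6, N4 and C7 form a ring of four atoms. Now read the reactant, `C[N:5](C)[CH:6](C)[N:4]=[C:7]=N`. C6 carries a methyl group, the dimethylamino nitrogen N5 and the nitrogen N4. N4 is doubly bonded to C7, and C7 is doubly bonded to a terminal nitrogen that bears one hydrogen. In the product, `[H]/N=[C:7](/[N:4]=[CH:6]/C)[N:5](C)C`, the dimethylamino group stands on C7. One bond forms, N5-C7, and one bond breaks, C6-N5. Along the way N4-C7 drops to a single bond, and C6-N4 rises to a double bond. The whole step is `C[N:5](C)[CH:6](C)[N:4]=[C:7]=N>>[H]/N=[C:7](/[N:4]=[CH:6]/C)[N:5](C)C`.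

The drawn structures tell you which bonds change, but they carry no energy. How high is the climb to that four-membered arrangement? What does the step give back at the product end? And what does each level say when the structures stay as they were optimised? For the convention: what follows is electronic energy at B3LYP-D3(BJ)/def2-SVP in the gas phase wherever nothing else is named, with each barrier counted from the minimum at the reactant end of the path.

The saddle point and both minima were optimised at B3LYP-D3(BJ)/def2-SVP, and every other level is a single point on those structures. For the climb, with the saddle point and the minima on both sides kept as optimised at B3LYP-D3(BJ)/def2-SVP, the barrier in electronic energy above the minimum at the reactant end of the path in the gas phase comes to 40.9 kcal/mol at B3LYP-D3(BJ)/def2-SVP, 41.5 kcal/mol at B3LYP/def2-SVP and 42.3 kcal/mol at M06-2X/def2-TZVP.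

Take the levels one at a time, starting with the geometry's own. For the product end it yields a reaction energy in electronic energy between the minima at the two ends of the path at B3LYP-D3(BJ)/def2-SVP in the gas phase that comes to -6.6 kcal/mol.

The second level comes next. For the climb, at B3LYP-D3(BJ)/def2-SVP, in electronic energy, the D3(BJ) dispersion term moves the barrier, counted from the minimum at the reactant end of the path, by 0.5 kcal/mol, which counts as about the same. The product end then comes out with a reaction energy in electronic energy between the minima at the two ends of the path at B3LYP/def2-SVP//B3LYP-D3(BJ)/def2-SVP in the gas phase that comes to -8.0 kcal/mol.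

The remaining level changes both the functional and the basis set. For the climb, in electronic energy in the gas phase, the change from B3LYP-D3(BJ)/def2-SVP to M06-2X/def2-TZVP//B3LYP-D3(BJ)/def2-SVP raises the barrier, counted from the minimum at the reactant end of the path, by 1.3 kcal/mol. For the product end the single points return a reaction energy in electronic energy between the minima at the two ends of the path at M06-2X/def2-TZVP//B3LYP-D3(BJ)/def2-SVP in the gas phase that comes to -4.8 kcal/mol.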